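Note to self, read the drawing before anything else: `C[N:2]=[C:8]=Nc1cccnc1.[O:9]=[CH:4][OH:3]>>C[NH:2]/[C:8](=N/c1cccnc1)[O:9][CH:4]=[O:3]`. N2 carries a methyl group and is double-bonded to C8, and C8 is double-bonded on its other side to a nitrogen that bears the pyridine ring. In the other molecule, C4 holds a hydrogen, the doubly bonded O9 and the singly bonded O3, and O3 holds H3. Partner A is `C[N:2]=[C:8]=Nc1cccnc1`, which bears N2 and C8, and partner B is `[O:9]=[CH:4][OH:3]`, which bears O3, C4, H3 and O9. As drawn, from left to right, this step is an addition of a carboxylic acid to a carbodiimide over a ring of six, giving the O-acylisourea.

Now compare the two sides. H3 ends up on N2 and O9 ends up on C8, so two bonds form: N2-H3 and C8-O9. One breaks: O3-H3. In the drawn product, N2-C8 drops to a single bond, O9-C4 drops to a single bond, and C4-O3 rises to a double bond. The charges are IAO charges and the bond orders are of Wiberg's kind, in the IAO basis, at B3LYP-D3(BJ)/def2-SVP.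

Open questions for the saddle point. Does the hydrogen move ahead of the new carbon-oxygen bond, or do they go in step? Where does the structure lie between the two ends? Which partner gives up charge?

The saddle point shows lengths of 1.18 Å for N2-H3 and 2.13 Å for C8-O9 and 1.33 Å for O3-H3 at the transition state. For reference, the two ends of the path have O3-H3 measuring 1.00 Å at the reactant end of the path, N2-H3 measuring 1.02 Å at the product end of the path and C8-O9 measuring 1.41 Å.

How far has each bond come? N2-H3 stands at 58% of its change in bond order at the transition state, and O3-H3 stands at 59% of its change in bond order. C8-O9 stands at 23% of its change in bond order. The bond order of C8-O9 at the transition state, 0.21, is smaller than that of N2-H3, 0.54. For the sequence, along the path O3-H3 changes before C8-O9, and along the path O3-H3 and N2-H3 change together. The three forming and breaking bonds have made 47% of their change in bond order on average at the transition state. This is a central transition state, and the path runs in one stage.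

Charge next: partner A has given up 0.21 e of charge at the transition state, and partner B has taken up 0.21 e of charge at the transition state.

Time for energies. Energies are given in electronic energy at PBE0-D3(BJ)/def2-TZVP//B3LYP-D3(BJ)/def2-SVP in the gas phase and a barrier is counted from the complex of the two partners, unless something else is named. What does it cost to bend each partner into shape? The electronic distortion energy of partner B at B3LYP-D3(BJ)/def2-SVP in the gas phase, 37.5 kcal/mol, is larger than that of partner A, 16.2 kcal/mol. The saddle point also holds an electronic interaction energy of -52.2 kcal/mol between the two distorted partners at the transition state at B3LYP-D3(BJ)/def2-SVP in the gas phase.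

How high is the step? The calculation gives a barrier of 15.7 kcal/mol in electronic energy above the complex of the two partners at PBE0-D3(BJ)/def2-TZVP//B3LYP-D3(BJ)/def2-SVP in the gas phase. And where does it end? The step finishes with a -8.9 kcal/mol reaction energy in electronic energy between the minima at the two ends of the path at PBE0-D3(BJ)/def2-TZVP//B3LYP-D3(BJ)/def2-SVP in the gas phase.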